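How hard is it for this ring to come apart, and how far off was a forecast made from the drawing alone?

Let us begin with what the forecaster could see. It saw the structures, the bonds that change, the level, the medium and what was asked, and it saw no number of the calculation. So we shall read the same drawing, and the step as drawn is `O=[c:3]1[o:4][c:8](-c2ccc(-c3c(F)c(F)c(F)c(F)c3F)s2)[n:7][s:5]1>>O=[C:3]=[O:4].Fc1c(F)c(F)c(-c2ccc([C:8]#[N+:7][S-:5])s2)c(F)c1F`. As drawn, from left to right, this step is a loss of carbon dioxide from a 1,3,4-oxathiazol-2-one to a nitrile sulfide.

The reactant contains a five-membered ring. That ring holds O4, C3, S5, N7 and C8, with a carbonyl oxygen on C3. On C8 sits a thienyl ring that bears a pentafluorophenyl group. Two ring bonds break, C8-O4 and S5-C3. C3, O4 and the carbonyl oxygen end up in carbon dioxide, and C8, N7 and S5 stay on the thienyl ring as the nitrile sulfide.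

Now follow the forecaster's reasoning. The forecaster thought the thienyl group could conjugate with the developing dipole. It reasoned that the electron-poor aryl ring should pull density away from the dipole and ease the charge separation somewhat. The forecaster expected the cost of breaking two ring bonds at once to remain all the same. The forecaster concluded with a single figure for the barrier.

The two breaking bonds were expected to differ. The forecaster thought S5-C3 the weaker bond and expected sulfur to tolerate a partial bond well. S5-C3 should therefore be the more stretched of the pair at the transition state. The stiffer C8-O4 should stretch more modestly. The forecaster concluded that the two-bond stretch and the ring reorganization would place the saddle midway, with a central transition state.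

Let us take the energy next. Energies are given in electronic energy at ωB97M-V/def2-TZVP//B3LYP-D3(BJ)/def2-SVP in the gas phase, unless something else is named, and a barrier is counted from the minimum at the reactant end of the path. The path carries a 42.8 kcal/mol barrier in electronic energy above the minimum at the reactant end of the path at ωB97M-V/def2-TZVP//B3LYP-D3(BJ)/def2-SVP in the gas phase. The blind forecast of 31.0 kcal/mol for the barrier in electronic energy above the minimum at the reactant end of the path at ωB97M-V/def2-TZVP//B3LYP-D3(BJ)/def2-SVP in the gas phase came out 11.8 kcal/mol too low. The same path has a reaction energy of 18.0 kcal/mol in electronic energy between the minima at the two ends of the path at ωB97M-V/def2-TZVP//B3LYP-D3(BJ)/def2-SVP in the gas phase.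

Next come the geometries of the breaking bonds. The calculation has C8-O4 measuring 1.37 Å at the reactant end of the path, and then C8-O4 measuring 2.03 Å at the transition state. The forecast of 1.85 Å for C8-O4 came out 0.18 Å too short. The other ring bond shows S5-C3 measuring 1.80 Å at the reactant end of the path, and then S5-C3 measuring 2.21 Å at the transition state. The forecast of 2.45 Å for S5-C3 came out 0.24 Å too long. The guess that S5-C3 would be the more stretched of the pair does not hold: C8-O4 has lengthened more.

What does the top of the climb look like? The structure there has a single imaginary frequency of 430i cm-1. The path has a single stage. C8-O4 makes up 59% of the stretching of the two breaking bonds in the imaginary mode, and S5-C3 makes up 41% of the stretching of the two breaking bonds in the imaginary mode.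

How far have the bonds come at that point? The charges are IAO charges and the bond orders are of Wiberg's kind, in the IAO basis, at B3LYP-D3(BJ)/def2-SVP. The bond order of C8-O4 at the transition state, 0.28, is smaller than that of S5-C3, 0.51. Beside these stand a C8-N7 bond order of 2.18 at the transition state and a C3-O4 bond order of 1.55. C8-O4 stands at 73% of its change in bond order, and S5-C3 stands at 51% of its change in bond order. On average the two breaking bonds stand at 62% of their change in bond order. The blind forecast that the transition state would be central does not hold: the transition state is late.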